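This case begins with a forecaster who had the drawn structures, the bonds that change, the level and the medium, and who had no number from the calculation: no energy, no length, no bond order and no charge. The discussion therefore starts where that forecaster started, with the drawing. The reaction as drawn is `O=[c:5]1[o:4][c:1](-c2ccc(-c3ccccc3Cl)cc2)[n:2][s:8]1>>O=[C:5]=[O:4].Clc1ccccc1-c1ccc([C:1]#[N+:2][S-:8])cc1`. As drawn, from left to right, this step is a loss of carbon dioxide from a 1,3,4-oxathiazol-2-one to a nitrile sulfide.

The reactant is a five-membered ring built from two carbons, one oxygen, one nitrogen and one sulfur. One ring carbon, C5, carries a doubly bonded oxygen outside the ring and is bonded to O4 and S8. The other ring carbon, C1, is bonded to O4 and N2 and bears a biphenyl group, and the outer ring of that group has a chlorine next to the link between the two rings. N2 is bonded to C1 and S8. The bonds that break are C1-O4 and S8-C5, and the drawing shows no new connection between atoms. Cutting both gives two fragments. C5 and O4 depart with the outer oxygen as `O=C=O`. C1, N2 and S8 stay on the biphenyl group as a chain in `[S-:8][N+:2]#[C:1]c1ccc(-c2ccccc2Cl)cc1`, with a formal positive charge on N2 and a formal negative charge on S8.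

The forecaster reasoned that the two ring bonds would break together. It pictured a single transition state with both bonds well stretched. It expected the fragments to be still bent toward one another there, so that the structure would look like a distorted ring. The forecaster concluded that the transition state would be central. The forecaster guessed a length for each of the two breaking bonds at that point. The forecaster mistakenly assumed that the biphenyl group would be remote from the reacting bonds, when in fact the group is bonded directly to C1. It judged that this group should shift the barrier only slightly. It reasoned that the barrier would be that of a neutral ring losing carbon dioxide, and it guessed one figure for that barrier.

The energies come first. What follows is electronic energy at ωB97M-V/def2-TZVP on geometries from B3LYP-D3(BJ)/def2-SVP in the gas phase wherever nothing else is named, with each barrier counted from the minimum at the reactant end of the path. The calculation assigns the step a 17.4 kcal/mol reaction energy in electronic energy between the minima at the two ends of the path at ωB97M-V/def2-TZVP//B3LYP-D3(BJ)/def2-SVP in the gas phase. How high is the climb out of the ring? The answer in the calculation is a barrier of 41.4 kcal/mol in electronic energy above the minimum at the reactant end of the path at ωB97M-V/def2-TZVP//B3LYP-D3(BJ)/def2-SVP in the gas phase. The blind forecast of 32.0 kcal/mol for the barrier in electronic energy above the minimum at the reactant end of the path at ωB97M-V/def2-TZVP//B3LYP-D3(BJ)/def2-SVP in the gas phase lies 9.4 kcal/mol under the calculated value.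

How far does each breaking bond stretch by the energy maximum? Start with the carbon-oxygen bond. The optimised structures show C1-O4 at 1.37 Å at the reactant end of the path, then C1-O4 at 2.05 Å at the transition state. The forecast of 1.85 Å for C1-O4 is 0.20 Å shorter than the calculated value. The sulfur-carbon bond is the next question. Here the optimised structures show S8-C5 at 1.79 Å at the reactant end of the path, then S8-C5 at 2.19 Å at the transition state. The forecast of 2.35 Å for S8-C5 is 0.16 Å longer than the calculated value.

Lengths describe the geometry, and the electrons need measures of their own. The bond orders are of Wiberg's kind, in the IAO basis and the charges are IAO charges, at B3LYP-D3(BJ)/def2-SVP. For the two breaking bonds, the bond order of S8-C5 at the transition state, 0.52, is larger than that of C1-O4, 0.27. Elsewhere in the reacting atoms the calculation has a bond order of 2.22 for C1-N2 at the transition state and a bond order of 1.54 for C5-O4. Among the charges, the calculation pairs S8 with a charge of 0.35 e at the reactant end of the path with S8 with a charge of 0.11 e at the transition state. It also pairs C5 with a charge of 0.37 e at the reactant end of the path with C5 with a charge of 0.52 e at the transition state, and O4 with a charge of -0.30 e at the reactant end of the path with O4 with a charge of -0.43 e at the transition state.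

What remains is the course of the path. The path runs in one stage. Along the path C1-O4 changes before S8-C5. C1-O4 stands at 74% of its change in bond order at the transition state, while S8-C5 stands at 50% of its change in bond order. At the transition state, S8-C5 is less advanced than C1-O4. The step has a synchronicity of 0.81 at the transition state. On average the two breaking bonds stand at 62% of their change in bond order at the transition state. As for where the transition state stands on the path, the blind forecast that the transition state would be central does not hold: the transition state is late.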